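The ring of six atoms at the saddle point of `C[NH:3][CH3:4].CC(N)[CH:9]=[CH2:1]>>C[N:3]=[CH2:4].CC(N)[CH2:9][CH3:1]` runs N3, H3, C9, C1, H4, C4 and closes back at N3. In `C[NH:3][CH3:4]`, H3 is bonded to N3 and H4 to C4, a methyl carbon on that nitrogen. In `[CH2:1]=[CH:9]C(C)N`, C9 and C1 are the two carbons of the double bond, and C9 is joined to the carbon that carries the amino group. Read from the two sides as drawn, N3-H3 and C4-H4 break, while C9-H3 and C1-H4 form. C4-N3 rises to a double bond, and C9-C1 drops to a single bond. Two hydrogens thus pass from one molecule to the other in this one step.

The saddle point and the minima on both sides were optimised at B3LYP-D3(BJ)/def2-SVP, and every other level here is a single point on those structures. How high is the barrier for this double hydrogen transfer, what reaction energy stands beside it, and how far do both numbers differ from level to level?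

Barriers are counted from the separated molecules; unless something else is named they are given in electronic energy, in the gas phase, at B3LYP-D3(BJ)/def2-SVP. The step then has a barrier in electronic energy above the separated molecules at B3LYP-D3(BJ)/def2-SVP in the gas phase that comes to 34.1 kcal/mol. For the overall change the calculation gives a reaction energy in electronic energy between the separate, relaxed molecules of the two sides at B3LYP-D3(BJ)/def2-SVP in the gas phase that comes to -7.2 kcal/mol.

The first single-point level yields a barrier in electronic energy above the separated molecules at B3LYP/def2-SVP//B3LYP-D3(BJ)/def2-SVP in the gas phase that comes to 39.9 kcal/mol. Beside it stands a reaction energy in electronic energy between the separate, relaxed molecules of the two sides at B3LYP/def2-SVP//B3LYP-D3(BJ)/def2-SVP in the gas phase that comes to -6.9 kcal/mol. At B3LYP-D3(BJ)/def2-SVP, in electronic energy, the D3(BJ) dispersion term lowers the barrier, counted from the separated molecules, by 5.8 kcal/mol.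

Two further levels change functional and basis set at once. One of them places the step at a barrier in electronic energy above the separated molecules at M06-2X/def2-TZVP//B3LYP-D3(BJ)/def2-SVP in the gas phase that comes to 43.0 kcal/mol. The overall change there is a reaction energy in electronic energy between the separate, relaxed molecules of the two sides at M06-2X/def2-TZVP//B3LYP-D3(BJ)/def2-SVP in the gas phase that comes to -6.3 kcal/mol. Set against B3LYP-D3(BJ)/def2-SVP, M06-2X/def2-TZVP//B3LYP-D3(BJ)/def2-SVP raises the barrier, counted from the separated molecules, by 8.9 kcal/mol, both in electronic energy in the gas phase.

The remaining level has a barrier in electronic energy above the separated molecules at ωB97M-V/def2-TZVP//B3LYP-D3(BJ)/def2-SVP in the gas phase that comes to 43.9 kcal/mol. For the whole step it has a reaction energy in electronic energy between the separate, relaxed molecules of the two sides at ωB97M-V/def2-TZVP//B3LYP-D3(BJ)/def2-SVP in the gas phase that comes to -6.7 kcal/mol. Set against B3LYP-D3(BJ)/def2-SVP, ωB97M-V/def2-TZVP//B3LYP-D3(BJ)/def2-SVP raises the barrier, counted from the separated molecules, by 9.8 kcal/mol, both in electronic energy in the gas phase.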